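`N#Cc1cccc([CH2:4][OH:5])c1.C[C:7](CF)=[O:9]`

Notes on this step, for later. Start with the drawing. C4 is a benzylic carbon: it carries the hydroxyl oxygen O5, the hydrogen H4 and a benzene ring with a cyano group meta to it. O5 holds H5. C7 is a ketone carbon, double-bonded to O9, with a methyl group on one side and a fluoromethyl group on the other. The reaction as drawn: `N#Cc1cccc([CH2:4][OH:5])c1.C[C:7](CF)=[O:9]>>N#Cc1cccc([CH:4]=[O:5])c1.C[C@H:7](CF)[OH:9]`. The step drawn here, read from left to right, is an uncatalysed transfer of two hydrogens from an alcohol to a carbonyl group. H4-C4 and O5-H5 break, while H4-C7 and H5-O9 form. C4-O5 rises to a double bond and C7-O9 drops to a single bond.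

How high is the climb? The forecaster reasoned that the carbonyl would get no help from a metal or acid. It expected the cyano group to make C4 less willing to release H4, and that should raise the barrier. The fluoromethyl group should make C7 a better acceptor, and that should partly compensate. Sharing two hydrogens at once across long distances should add further cost. For the two sides of the step, the forecaster reasoned that oxidising the alcohol at C4 should cost about what reducing the ketone at C7 returns. Conjugation with the ring should favour the aldehyde, and the fluorine should favour reducing the ketone. The forecaster concluded that the step should be close to thermoneutral and slightly downhill.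

Energies next: the level is ωB97M-V/def2-TZVP//B3LYP-D3(BJ)/def2-SVP in the gas phase, the energies are given in electronic energy and a barrier is counted from the separated molecules, unless something else is named. The calculation gives a barrier that comes to 27.1 kcal/mol in electronic energy above the separated molecules at ωB97M-V/def2-TZVP//B3LYP-D3(BJ)/def2-SVP in the gas phase. The blind forecast of 42.0 kcal/mol for the barrier in electronic energy above the separated molecules at ωB97M-V/def2-TZVP//B3LYP-D3(BJ)/def2-SVP in the gas phase came out 14.9 kcal/mol too high.

Now the kinds of energy. Zero-point energy is the vibrational energy a molecule keeps even at absolute zero. Including it, the saddle point shows a barrier that comes to 24.4 kcal/mol in electronic energy with zero-point energy above the separated molecules at ωB97M-V/def2-TZVP//B3LYP-D3(BJ)/def2-SVP in the gas phase. Enthalpy is the next kind, with a barrier that comes to 23.6 kcal/mol in enthalpy above the separated molecules at ωB97M-V/def2-TZVP//B3LYP-D3(BJ)/def2-SVP in the gas phase. Free energy then brings a barrier that comes to 37.7 kcal/mol in free energy (harmonic, 1 atm) above the separated molecules at ωB97M-V/def2-TZVP//B3LYP-D3(BJ)/def2-SVP in the gas phase. The low modes get their own treatment in a barrier that comes to 38.6 kcal/mol in free energy (low modes after Grimme, 1 atm) above the separated molecules at ωB97M-V/def2-TZVP//B3LYP-D3(BJ)/def2-SVP in the gas phase. The standard state is the remaining switch, and it gives a barrier that comes to 35.8 kcal/mol in free energy (harmonic, 1 M) above the separated molecules at ωB97M-V/def2-TZVP//B3LYP-D3(BJ)/def2-SVP in the gas phase and a barrier that comes to 36.7 kcal/mol in free energy (low modes after Grimme, 1 M) above the separated molecules at ωB97M-V/def2-TZVP//B3LYP-D3(BJ)/def2-SVP in the gas phase.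

All of that counts from the separated molecules. Moving the zero gives a barrier that comes to 36.4 kcal/mol in electronic energy above the complex of the two partners at ωB97M-V/def2-TZVP//B3LYP-D3(BJ)/def2-SVP in the gas phase. The same move gives a barrier that comes to 32.4 kcal/mol in electronic energy with zero-point energy above the complex of the two partners at ωB97M-V/def2-TZVP//B3LYP-D3(BJ)/def2-SVP in the gas phase, and then a barrier that comes to 31.3 kcal/mol in enthalpy above the complex of the two partners at ωB97M-V/def2-TZVP//B3LYP-D3(BJ)/def2-SVP in the gas phase. For the remaining two kinds I keep a barrier that comes to 34.3 kcal/mol in free energy (harmonic, 1 atm) above the complex of the two partners at ωB97M-V/def2-TZVP//B3LYP-D3(BJ)/def2-SVP in the gas phase and a barrier that comes to 33.8 kcal/mol in free energy (low modes after Grimme, 1 atm) above the complex of the two partners at ωB97M-V/def2-TZVP//B3LYP-D3(BJ)/def2-SVP in the gas phase.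

Now where the step leads. The path comes with a reaction energy that comes to 3.9 kcal/mol in electronic energy between the minima at the two ends of the path at ωB97M-V/def2-TZVP//B3LYP-D3(BJ)/def2-SVP in the gas phase. The calculation also shows a reaction energy that comes to 4.1 kcal/mol in electronic energy between the minima at the two ends of the path at B3LYP-D3(BJ)/def2-SVP in the gas phase. The two sides have a reaction energy that comes to -1.4 kcal/mol in electronic energy between the separate, relaxed molecules of the two sides at ωB97M-V/def2-TZVP//B3LYP-D3(BJ)/def2-SVP in the gas phase. For the reaction energy, the blind forecast of -1.0 kcal/mol for the reaction energy in electronic energy between the separate, relaxed molecules of the two sides at ωB97M-V/def2-TZVP//B3LYP-D3(BJ)/def2-SVP in the gas phase came out 0.4 kcal/mol too high, which counts as a hit.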